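`CCC(=O)[C:9](/[CH:5]=[CH:3]/COC[CH:6]=[CH2:1])=[CH2:2]`

C9 carries the carbonyl carbon of an ethyl ketone and a double bond to the terminal methylene C2. C9 is also bonded to C5, which is joined by a double bond to C3. C3 carries the tether: a methylene, the ether oxygen and a second methylene, which ends at C6. C6 has a double bond to the terminal methylene C1. The step as drawn is `CCC(=O)[C:9](/[CH:5]=[CH:3]/COC[CH:6]=[CH2:1])=[CH2:2]>>CCC(=O)[C:9]1=[CH:5][C@H:3]2COC[C@@H:6]2[CH2:1][CH2:2]1`.

The step drawn here, read from left to right, is an intramolecular Diels-Alder reaction.

Two bonds form, C3-C6 and C2-C1. C5-C9 rises to a double bond, while C3-C5, C9-C2 and C6-C1 each drop to a single bond. The drawn product holds a ring of six carbons fused to a five-membered ring that contains the ether oxygen. The transition state on this path has a trans ring fusion.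

What should such a step cost, and how should it run? The forecaster judged the pairing a poor electronic match, with the ketone drawing density out of the diene and the alkene left unactivated. It reasoned that the short tether would force a compact transition state. It thought the trans fusion would sit uneasily with the tether. It concluded that these features would push the barrier up. C3-C6 should change before C2-C1 because the tether would hold C3 and C6 close. The forecaster reasoned that partners without strong polarization would put the transition state near the middle of the path. The path should run in one stage.

Two conventions come first. Unless something else is named, an energy here is an electronic energy at B3LYP-D3(BJ)/def2-SVP in the gas phase and a barrier is counted from the minimum at the reactant end of the path. Bond orders are Wiberg bond orders in the IAO basis.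

Now look at C3 and C6, and at C2 and C1, the two pairs of carbons that must bond. Once 1% of the stretch of the path in which the bonds change lies behind, the electronic energy at B3LYP-D3(BJ)/def2-SVP in the gas phase has come to 9.5 kcal/mol above the minimum at the reactant end of the path; C3-C6 measures 2.67 Å (bond order 0.05), C2-C1 measures 2.83 Å (0.05).

Where does the transition state lie? The transition state is reached at 44% of the stretch of the path in which the bonds change. The blind forecast that the transition state would be central does not hold: judged by how far the bond changes have come at the transition state, 31% on average (under 40% early, over 60% late), the transition state is early; the per cent of the stretch says where it lies on the way, which is another measure.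

How high does it stand? The calculation gives a barrier of 21.2 kcal/mol above the minimum at the reactant end of the path, in electronic energy at ωB97M-V/def2-TZVP//B3LYP-D3(BJ)/def2-SVP in the gas phase. Alongside stands a barrier of 16.6 kcal/mol above the minimum at the reactant end of the path, in electronic energy at B3LYP-D3(BJ)/def2-SVP in the gas phase. The blind forecast of 26.0 kcal/mol for the barrier in electronic energy above the minimum at the reactant end of the path at B3LYP-D3(BJ)/def2-SVP in the gas phase came out 9.4 kcal/mol too high.

Do C3-C6 and C2-C1 change together or one after the other? The blind forecast that C3-C6 would change before C2-C1 along the path stays open: the calculation does not settle it. Taken bond by bond, C3-C6 is half changed at 58% of the stretch of the path in which the bonds change. For the other new bond, C2-C1 is half changed at 53% of that stretch.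

How many stages does the path have? The blind forecast that the path would run in one stage holds: the path has a single stage.

Then C3-C6 and C2-C1 once more. Once 100% of the stretch of the path in which the bonds change lies behind, the electronic energy at B3LYP-D3(BJ)/def2-SVP in the gas phase has come to 29.0 kcal/mol below the minimum at the reactant end of the path; C3-C6 measures 1.65 Å (bond order 0.91), C2-C1 measures 1.63 Å (0.97).

The point at 100% of that stretch is not the path's end: its energy stands 10.5 kcal/mol above the minimum at the product end of the path. The whole step has a reaction energy of -39.5 kcal/mol between the minima at the two ends of the path, in electronic energy at B3LYP-D3(BJ)/def2-SVP in the gas phase.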